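How high is the barrier when the methyl radical adds to this ring, `[nH]1ccc(n1)CN1CC[c:5]2[cH:7][c:8](NS(Cc3ccccc3)(=O)=O)ccc2CC1.[CH3:4]>>N([C:8]1C=CC2CCN(Cc3cc[nH]n3)CC[C:5]=2[C@H:7]1[CH3:4])S(Cc1ccccc1)(=O)=O`, and how long is the forming bond at the saddle point?

The forecaster thought first of the ring, which would give up its aromatic character once the methyl carbon C4 bonded to C7.

The step is an attack of a small carbon radical on a ring carbon of a six-membered aromatic ring.

Look at the drawn structures with me. C7 carries one hydrogen and stands between C8, which bears the sulfonamide nitrogen, and C5, which bears one arm of the seven-membered ring. In the drawn product, C7-C4 is a new bond, C8-C7 and C5-C7 each drop to a single bond, and the unpaired electron sits on C8.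

The forecaster reasoned that the new carbon-carbon bond would offset the cost to the ring. It expected a reactant-like transition state with a long forming bond. Methyl should behave as a nearly neutral radical, so polar effects should be small. The forecaster argued that the nitrogen lone pair would stabilise the spin developing on C8, though the sulfonyl group should reduce that donation. The forecaster expected slight further stabilisation from spin on the alkyl-bearing ring carbon para to C8, but it mistook the position: the alkyl-bearing carbon that shares the spin is C5, meta to C8. These effects should bring the barrier a little below that of plain benzene. The two substituents beside C7 should mildly hinder the incoming methyl, and the forecaster judged that this would roughly cancel the gain.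

Now we can turn to the calculation. Energies are gas-phase electronic energy, counted from the isolated molecules. The source of structures and energies is OrbMol v2, a neural network potential.

So, how high is the climb? The calculation arrives at a barrier that comes to 6.8 kcal/mol. The blind forecast of 8.5 kcal/mol for the barrier proved 1.7 kcal/mol too high. A single initial conformer lies behind the barrier.

What about the energy of the whole step? The addition comes with a -18.9 kcal/mol reaction energy between the isolated, relaxed molecules of the two sides.

Next, let us look at the two ring bonds at C7. The substrate shows C8-C7 at 1.39 Å at the reactant end and a C5-C7 distance of 1.39 Å at the path's start. Next come a C8-C7 distance of 1.42 Å at the saddle and a C5-C7 distance of 1.41 Å at the saddle point. The ring of the radical then shows C8-C7 at 1.50 Å at the end of the path and a C5-C7 distance of 1.51 Å at the path's end.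

The new bond appears in that same structure with C7-C4 measuring 1.55 Å at the product end. Your second question concerns this bond, which shows a C7-C4 separation of 2.19 Å at the saddle point. The forecast of 2.29 Å for C7-C4 came out 0.10 Å too long. The potential stands in for ωB97M-V in def2-TZVPD. A fit to DFT on related steps raised the energy of the separated reactants by four tenths of a kcal/mol.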